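Two bonds have to be made in `C/[N+:1]([O-:8])=[CH:6]/C1CC1.C[C:9]#[C:4]C(F)F>>C[N:1]1[O:8][C:4](C(F)F)=[C:9](C)[C@H:6]1C1CC1`: C6-C9 and O8-C4. C6-N1 drops to a single bond, and C9-C4, drawn triple on the left, is drawn double on the right. The step drawn here, read from left to right, is a 1,3-dipolar cycloaddition of a nitrone to an alkyne.

What do the atoms at the ends of the new bonds carry? C6 bears a hydrogen and the cyclopropyl group. O8 holds the formal negative charge of the nitrone, and N1, with its methyl group, holds the formal positive charge. On the alkyne, C9 bears a methyl group and C4 the difluoromethyl group. In the product, N1, O8, C4, C9 and C6 make up a ring of five atoms, and both formal charges are gone.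

Where does the geometry come from? The saddle point, in which the reacting atoms form a ring of five atoms, and the minima on both sides were optimised at B3LYP-D3(BJ)/def2-SVP in the gas phase. Each other level is a single point on those geometries. How far does the barrier shift at each of these levels, how high does it stand there, and what becomes of the reaction energy?

Energies are given in electronic energy at B3LYP-D3(BJ)/def2-SVP in the gas phase and a barrier is counted from the complex of the two partners, unless something else is named.

What does a change of basis set alone do to the barrier? Set against B3LYP-D3(BJ)/def2-SVP, B3LYP-D3(BJ)/def2-TZVP//B3LYP-D3(BJ)/def2-SVP raises the barrier, counted from the complex of the two partners, by 2.2 kcal/mol; both barriers are in electronic energy in the gas phase.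

The next level in line changes both parts of the name, functional and basis set. Set against B3LYP-D3(BJ)/def2-SVP, M06-2X/def2-TZVP//B3LYP-D3(BJ)/def2-SVP raises the barrier, counted from the complex of the two partners, by 3.0 kcal/mol; both barriers are in electronic energy in the gas phase.

The last single point also carries a new name in both parts. Set against B3LYP-D3(BJ)/def2-SVP, ωB97X-D/def2-TZVP//B3LYP-D3(BJ)/def2-SVP raises the barrier, counted from the complex of the two partners, by 4.1 kcal/mol; both barriers are in electronic energy in the gas phase.

How high, then, is the barrier itself, with the levels in the same order? In the calculation, with the saddle point and the minima on both sides kept as optimised at B3LYP-D3(BJ)/def2-SVP, the barrier in electronic energy above the complex of the two partners in the gas phase comes to 18.1 kcal/mol at B3LYP-D3(BJ)/def2-SVP, 20.3 kcal/mol at B3LYP-D3(BJ)/def2-TZVP, 21.1 kcal/mol at M06-2X/def2-TZVP and 22.2 kcal/mol at ωB97X-D/def2-TZVP.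

Now the two ends of the path, again in the same order of levels. In the calculation the step carries a -37.5 kcal/mol reaction energy in electronic energy between the minima at the two ends of the path at B3LYP-D3(BJ)/def2-SVP in the gas phase. The first single point assigns it a -32.1 kcal/mol reaction energy in electronic energy between the minima at the two ends of the path at B3LYP-D3(BJ)/def2-TZVP//B3LYP-D3(BJ)/def2-SVP in the gas phase. Next stands a -38.5 kcal/mol reaction energy in electronic energy between the minima at the two ends of the path at M06-2X/def2-TZVP//B3LYP-D3(BJ)/def2-SVP in the gas phase. The last single point closes with a -38.9 kcal/mol reaction energy in electronic energy between the minima at the two ends of the path at ωB97X-D/def2-TZVP//B3LYP-D3(BJ)/def2-SVP in the gas phase.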